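The bonds to make and break sit in `N[N:1]([CH:6]=O)/[CH:3]=[CH:4]\O>>N/[N:1]=[CH:3]/[CH:4](O)[CH:6]=O`: C6-C4 has to form and N1-C6 has to break. In this step, as in every member of its class, a carbon-carbon bond forms, a carbon-nitrogen bond breaks, a carbon-nitrogen single bond becomes a double bond and a carbon-carbon double bond becomes a single bond; the members are steps that start from one molecule, all from two public data sets and recomputed here. The sorting looks at the changing bonds and at which of them share an atom, at nothing beyond in the molecule; the members hold up to 10 non-hydrogen atoms. The starting molecule is an open chain built round N1, a nitrogen with three neighbours: the amino nitrogen, the formyl carbon C6 and the alkene carbon C3. C6 carries one hydrogen and a doubly bonded oxygen, so N1 and C6 belong to a formamide unit. C3 is double-bonded to C4, each of the two carries one hydrogen, and C4 also bears a hydroxyl group, so this end of the chain is an enol. The formyl group is lost from N1 and ends up on C4, the enol carbon with the hydroxyl group. N1-C3 rises to a double bond and C3-C4 drops to a single bond. At the saddle point N1, C3, C4 and C6 form a ring of four atoms. The product is a hydrazone: N1 now bears the amino nitrogen and a double bond to C3, and C4 is a saturated carbon with a hydroxyl group, a hydrogen and the formyl group. The two barriers told here count from the minimum at the reactant end of the path; in this class one molecule passes through the saddle point; all at B3LYP-D3(BJ)/def2-SVP in the gas phase, the geometries and harmonic frequencies too. No vibration is ever at rest; what all of them keep at absolute zero is the zero-point energy, and its change enters the barrier. With zero-point energy the barrier of this step reads 50.7 kcal/mol, in electronic energy 52.3 kcal/mol: they differ by the correction, -1.6 kcal/mol. Among 194 steps of this class the correction runs from -3.1 kcal/mol to -1.6 kcal/mol in four cases of five, with -2.3 kcal/mol as its median; the step told here lies at the upper end of that range. With only the electronic barrier of a further step in hand: take off 2.3 kcal/mol, keep 0.8 kcal/mol as margin; at least four of five counted steps lay inside. For this step the median correction gives 50.0 kcal/mol, the computed barrier 50.7 kcal/mol: a gap of 0.7 kcal/mol, inside the margin.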